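I start at the reactant end, with two separate molecules. Here is the step as drawn: `CC[C:3]#[N+:1][N-:4]C.COC(=O)[C:9]#[N:8]>>CC[c:3]1[n:1][n:4](C)[c:9](C(=O)OC)[n:8]1`. As drawn, from left to right, this step is a 1,3-dipolar cycloaddition of a nitrile imine to a nitrile.

I take the first molecule: `CC[C:3]#[N+:1][N-:4]C`. Its chain runs from C3 through N1 to N4. C3 carries the ethyl group. C3-N1 is drawn as a triple bond. N1 bears the formal plus charge. N4 bears the formal minus charge and a methyl group.

Now the second molecule: `COC(=O)[C:9]#[N:8]`. C9 and N8 share a triple bond, the cyano group. C9 also carries the methyl ester group. N8 has no other neighbour.

Then the right side: `CC[c:3]1[n:1][n:4](C)[c:9](C(=O)OC)[n:8]1`. The product has one five-membered ring. I walk round it: C3, N1, N4, C9, N8, and back to C3. The ethyl group stays on C3, the methyl group on N4, the ester group on C9.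

I compare the two sides. C3-N8 forms. N4-C9 forms. That makes two new bonds, and they close the ring. So C3 and N4, the two ends of the chain, each take one atom of the cyano group. N1, the middle atom, gains no new bond. C3-N1 and N8-C9 both stand in that ring. No drawn bond breaks. Both formal charges are gone on the right. The atoms are settled. What remains open is the path between the two ends.

Before any number, I fix my terms. Energies are given in electronic energy at B3LYP-D3(BJ)/def2-SVP in the gas phase, unless something else is named, and a barrier is counted from the complex of the two partners. By bond order is meant the Wiberg bond order in the IAO basis.

I look at C3 and N8, and at N4 and C9. 3% into the stretch of the path in which the bonds change, the electronic energy at B3LYP-D3(BJ)/def2-SVP in the gas phase stands at 5.6 kcal/mol above the complex of the two partners; C3-N8 is 2.51 Å long (bond order 0.07), N4-C9 is 2.54 Å long (0.08).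

Where does the transition state lie? The transition state comes at 31% of the stretch of the path in which the bonds change.

How far have the bond changes come there? Judged by how far the bond changes have come at the transition state, 18% on average (under 40% early, over 60% late), the transition state is early; the per cent of the stretch says where it lies on the way, which is another measure.

How high is the barrier? The calculation gives an 8.8 kcal/mol barrier in electronic energy above the complex of the two partners at B3LYP-D3(BJ)/def2-SVP in the gas phase. Beside it stands a 9.0 kcal/mol barrier in electronic energy above the complex of the two partners at ωB97M-V/def2-TZVP//B3LYP-D3(BJ)/def2-SVP in the gas phase.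

Along the path the bonds change in one stage.

I go back to the same pairs, C3 with N8 and N4 with C9. 73% into the stretch of the path in which the bonds change, the electronic energy at B3LYP-D3(BJ)/def2-SVP in the gas phase stands at 25.1 kcal/mol below the complex of the two partners; C3-N8 is 1.64 Å long (bond order 0.92), N4-C9 is 1.74 Å long (0.83). The point at 73% of that stretch is not the path's end: its energy stands 57.3 kcal/mol above the minimum at the product end of the path. The step has a reaction energy in electronic energy between the minima at the two ends of the path at B3LYP-D3(BJ)/def2-SVP in the gas phase that comes to -82.4 kcal/mol.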